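Before any number, what do the drawings themselves say? The first reaction is `C1CC1[N+:9](=[CH2:1])[O-:7].Fc1c(F)c(F)c([C:5]#[CH:6])c(F)c1F>>Fc1c(F)c(F)c([C:5]2=[CH:6][O:7][N:9](C3CC3)[CH2:1]2)c(F)c1F`, and the second is `C1CC1[N+:9](=[CH2:1])[O-:7].CC(C)C[C:5]#[CH:6]>>CC(C)C[C:5]1=[CH:6][O:7][N:9](C2CC2)[CH2:1]1`. In both, the nitrone has a methylene end at C1, N9 bears a cyclopropyl ring, and O7 is the other reacting end. In both, C6 of the alkyne carries a hydrogen. The one change sits on C5: a pentafluorophenyl group in one member, an isobutyl group in the other. The group stands directly on an atom that gains a bond, for C1-C5 forms at C5. O7-C6 forms at the neighbouring carbon, and the product carries a ring of five atoms.

What would one expect from these structures alone? The forecaster reasoned that an isobutyl chain would leave the triple bond almost unchanged. It argued that the pentafluorophenyl ring would pull electron density out of the triple bond and lower the energy of the alkyne's acceptor orbital. It reasoned that this should favour attack of C1 at C5, mistaking C5 for the alkyne's electrophilic end, which with an acceptor on C5 is the far carbon, C6. The forecaster expected the pentafluorophenyl member to have the lower barrier. It guessed a definite size for the gap between the two barriers.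

The level is ωB97M-V/def2-TZVP//B3LYP-D3(BJ)/def2-SVP in the gas phase, the energies are given in electronic energy and a barrier is counted from the separated molecules, unless something else is named. The blind forecast that the pentafluorophenyl member would have the lower barrier holds: the barrier in electronic energy above the separated molecules at ωB97M-V/def2-TZVP//B3LYP-D3(BJ)/def2-SVP in the gas phase for the pentafluorophenyl member, 11.9 kcal/mol, is lower than that for the isobutyl member, 15.9 kcal/mol. As for the size of the gap, the blind forecast of 3.5 kcal/mol for the gap by which the pentafluorophenyl member would lie below the other, both barriers taken in electronic energy above the separated molecules at ωB97M-V/def2-TZVP//B3LYP-D3(BJ)/def2-SVP in the gas phase, came out 0.5 kcal/mol too small, which counts as a hit.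

How far apart do the two barriers stand, then? The barrier in electronic energy above the separated molecules at ωB97M-V/def2-TZVP//B3LYP-D3(BJ)/def2-SVP in the gas phase of the isobutyl member lies 4.0 kcal/mol above that of the pentafluorophenyl member. A sceptic asks for a second reading of the same pair. The barrier in electronic energy above the separated molecules at B3LYP-D3(BJ)/def2-SVP in the gas phase for the pentafluorophenyl member, 7.4 kcal/mol, is lower than that for the isobutyl member, 11.2 kcal/mol.

The next thing to know is what each transition state looks like. Charges are IAO charges and bond orders are Wiberg bond orders in the IAO basis, at B3LYP-D3(BJ)/def2-SVP. The group stands on C5, and the bond to ask about is C1-C5. How does it compare with O7-C6 in the pentafluorophenyl member? At the transition state of the pentafluorophenyl member, O7-C6 and C1-C5 are about equally far along. How evenly do the bonds change in each member? The synchronicity at the transition state of the pentafluorophenyl member, 0.95, is larger than that at the transition state of the isobutyl member, 0.89. And how far along the path does each transition state stand? The transition state is early in both members, and the two members are about the same in the mean share of their change in bond order that the two forming bonds have made and the charge on C1, all at the transition state.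

Where does the step end for each member? The reaction energy in electronic energy between the separate, relaxed molecules of the two sides at ωB97M-V/def2-TZVP//B3LYP-D3(BJ)/def2-SVP in the gas phase for the isobutyl member, -49.1 kcal/mol, is higher than that for the pentafluorophenyl member, -53.4 kcal/mol.

That leaves the charges on the two carbons of the triple bond. What sits on C5, the atom that carries the group? The charge on C5 at the transition state of the isobutyl member, -0.07 e, is more positive than that at the transition state of the pentafluorophenyl member, -0.11 e. And on its neighbour C6? The charge on C6 at the transition state of the isobutyl member, -0.18 e, is more negative than that at the transition state of the pentafluorophenyl member, -0.10 e.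

Does the charge on C6 at the transition state go along with the barrier in this pair?

In this pair the lower barrier in electronic energy above the separated molecules at ωB97M-V/def2-TZVP//B3LYP-D3(BJ)/def2-SVP in the gas phase goes with the less negative charge on C6 at the transition state.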